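On seeing `O=[N+]([O-])c1ccc([S-:2])cc1.C1CC[CH:4]([Br:9])C1>>O=[N+]([O-])c1ccc([S:2][CH:4]2CCCC2)cc1.[Br-:9]`, the forecaster pictured a soft, polarizable sulfur anion, well suited to displacing a heavy halide at saturated carbon. The step drawn here, read from left to right, is a bimolecular nucleophilic substitution of an alkyl halide by an anion. Partner A is `O=[N+]([O-])c1ccc([S-:2])cc1`, which bears S2, and partner B is `[Br:9][CH:4]1CCCC1`, which bears C4 and Br9. Partner A carries its formal negative charge on S2, and a nitro group stands on the benzene ring opposite S2. Partner B is a saturated ring of five carbons. One ring carbon, C4, bears Br9 and a hydrogen. Two bonds change in the step as drawn: S2-C4 forms and C4-Br9 breaks. Br9 leaves as bromide, and the product keeps the nitro-bearing ring and the ring of five carbons, now joined through S2.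

The forecaster reasoned that the nitro group would pull electron density away from the sulfur. It concluded that this sulfur would be a noticeably weaker attacker than the one on an unsubstituted or electron-rich ring. That weakening should raise the barrier somewhat. The forecaster judged that attack on C4 from the side opposite Br9 would meet some hindrance at a carbon carrying two ring carbons and a hydrogen. It reasoned that the flexible ring could flatten at C4 and keep that penalty in check. The forecaster assumed that bromide would be a good leaving group. It also assumed that the continuum would stabilize the dispersed charge of the transition state roughly as well as the localized charge on the sulfur. From these considerations the forecaster inferred one definite barrier, counted from the separated molecules.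

For the geometry, the forecaster compared the two changing bonds with normal single bonds between the same elements. It reasoned that the carbon-bromine bond would be stretched well beyond its normal length, and it pictured the sulfur-carbon bond as still long. The forecaster weighed the fractional stretch of the one bond against the fractional shortening still to come in the other. It concluded that the transition state would be central.

The calculation can now be taken point by point. Energies are given in electronic energy at ωB97M-V/def2-TZVP//B3LYP-D3(BJ)/ma-def2-SVP (with p functions on hydrogen) in a conductor-like polarizable continuum model of acetonitrile, unless something else is named, and a barrier is counted from the separated molecules; the geometries were optimised in that medium too. The path has a single stage. A first figure for the climb is a barrier in electronic energy above the separated molecules at B3LYP-D3(BJ)/ma-def2-SVP (with p functions on hydrogen) in a conductor-like polarizable continuum model of acetonitrile that comes to 8.7 kcal/mol. The figure on which this discussion rests is a barrier in electronic energy above the separated molecules at ωB97M-V/def2-TZVP//B3LYP-D3(BJ)/ma-def2-SVP (with p functions on hydrogen) in a conductor-like polarizable continuum model of acetonitrile that comes to 13.9 kcal/mol. The blind forecast of 18.0 kcal/mol for the barrier in electronic energy above the separated molecules at ωB97M-V/def2-TZVP//B3LYP-D3(BJ)/ma-def2-SVP (with p functions on hydrogen) in a conductor-like polarizable continuum model of acetonitrile came out 4.1 kcal/mol too high. Beyond the saddle point lies the product side, with a -25.8 kcal/mol reaction energy in electronic energy between the separate, relaxed molecules of the two sides at ωB97M-V/def2-TZVP//B3LYP-D3(BJ)/ma-def2-SVP (with p functions on hydrogen) in a conductor-like polarizable continuum model of acetonitrile.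

What does it cost to bring each partner into the shape it has at the saddle point? The electronic distortion energy of partner B at B3LYP-D3(BJ)/ma-def2-SVP (with p functions on hydrogen) in a conductor-like polarizable continuum model of acetonitrile, 17.8 kcal/mol, is larger than that of partner A, 0.2 kcal/mol. Against that distortion stands an electronic interaction energy of -9.2 kcal/mol between the two distorted partners at the transition state at B3LYP-D3(BJ)/ma-def2-SVP (with p functions on hydrogen) in a conductor-like polarizable continuum model of acetonitrile.

The frontier orbitals of the partners come next. Partner A has the HOMO of partner A at -5.4 eV at B3LYP-D3(BJ)/ma-def2-SVP (with p functions on hydrogen), along with the LUMO of partner A at -2.7 eV at B3LYP-D3(BJ)/ma-def2-SVP (with p functions on hydrogen). Partner B has the HOMO of partner B at -7.7 eV at B3LYP-D3(BJ)/ma-def2-SVP (with p functions on hydrogen), along with the LUMO of partner B at -0.6 eV at B3LYP-D3(BJ)/ma-def2-SVP (with p functions on hydrogen). The gap from the HOMO of partner A to the LUMO of partner B at B3LYP-D3(BJ)/ma-def2-SVP (with p functions on hydrogen), 4.8 eV, and the gap from the HOMO of partner B to the LUMO of partner A at B3LYP-D3(BJ)/ma-def2-SVP (with p functions on hydrogen), 5.0 eV, are about the same.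

The geometry of the saddle point can now be set beside the two ends of the path. The bond to bromine enters the path with a C4-Br9 distance of 2.03 Å at the reactant end of the path, and the saddle point has a C4-Br9 distance of 2.70 Å at the transition state. The forecast of 2.45 Å for C4-Br9 came out 0.25 Å too short. For the new bond to sulfur, the product end of the path has an S2-C4 distance of 1.85 Å at the product end of the path, and the saddle point has an S2-C4 distance of 2.89 Å at the transition state. The forecast of 2.45 Å for S2-C4 came out 0.44 Å too short.

How far have the two bonds come at that point? Charges are IAO charges and bond orders are Wiberg bond orders in the IAO basis, at B3LYP-D3(BJ)/ma-def2-SVP (with p functions on hydrogen). The optimised saddle point carries an S2-C4 bond order of 0.21 at the transition state and a C4-Br9 bond order of 0.36. Across the partners, partner A has given up 0.22 e of charge at the transition state, and partner B has taken up 0.22 e of charge at the transition state. Counted between the ends of the path, S2-C4 has made 22% of its change in bond order at the transition state, and C4-Br9 has made 60% of its change in bond order. On average the two forming and breaking bonds stand at 41% of their change in bond order. As for the look of the saddle point, the blind forecast that the transition state would be central holds: this is a central transition state.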